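`FC(F)(F)O[C@H:7]1[CH2:8][C@H:3]2[CH:6]=[CH:5][C@@H:4]1[CH:10]=[CH:11]2`

One substituent stands in this reaction, a trifluoromethoxy group, and it sits on C7, a reacting atom: `FC(F)(F)O[C@H:7]1[CH2:8][C@H:3]2[CH:6]=[CH:5][C@@H:4]1[CH:10]=[CH:11]2>>FC(F)(F)O[CH:7]=[CH2:8].[cH:3]1[cH:6][cH:5][cH:4][cH:10][cH:11]1`. As drawn, from left to right, this step is a retro-Diels-Alder loss of an alkene from a bicyclooctadiene to an arene.

The reactant `FC(F)(F)O[C@H:7]1[CH2:8][C@H:3]2[CH:6]=[CH:5][C@@H:4]1[CH:10]=[CH:11]2` is a bicyclic carbon frame with two bridgehead carbons, C3 and C4, each bearing one hydrogen. Three two-carbon bridges join these bridgeheads. One bridge is C6 and C5, with a double bond between them; C6 is attached to C3 and C5 to C4. The second bridge is C11 and C10, also joined by a double bond; C11 is attached to C3 and C10 to C4. The third bridge is saturated and consists of C8 and C7. C8 is a methylene carbon attached to C3. C7 is attached to C4 and bears one hydrogen and the oxygen of the trifluoromethoxy group.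

Two bonds break, C3-C8 and C4-C7, and these are the two links between the saturated bridge and the bridgeheads. C7-C8 rises to a double bond. This gives the alkene `[CH2:8]=[CH:7]OC(F)(F)F`, with a methylene end at C8, while C7 bears one hydrogen and the oxygen.

The six remaining carbons make up the new benzene ring `[cH:3]1[cH:6][cH:5][cH:4][cH:10][cH:11]1`, and each of them bears one hydrogen. C3-C6, C3-C11, C5-C4 and C4-C10, drawn single in the reactant, gain double-bond character. C6-C5 and C10-C11, drawn double in the reactant, become bonds of that same ring.

In this class one molecule passes through the saddle point; level, geometries and harmonic frequencies: B3LYP-D3(BJ)/def2-SVP, gas phase; both barriers count from the reactant at its lowest located minimum. Vibrations keep half a quantum each even at absolute zero: the zero-point energy; its change on the way to the saddle point goes into the barrier. A correction of -2.6 kcal/mol leads from 32.8 kcal/mol in electronic energy to 30.2 kcal/mol with zero-point energy. Four in five of 113 counted reactions of the class show a correction from -3.0 kcal/mol to -2.5 kcal/mol, median -2.7 kcal/mol. Taking 2.7 kcal/mol off the electronic barrier of each of these reactions gave the one with zero-point energy to within 0.3 kcal/mol in at least four cases in five: the margin to keep. For this reaction the median correction gives 30.1 kcal/mol, the computed barrier 30.2 kcal/mol: a gap of 0.1 kcal/mol, inside the margin. On the same geometries the more reliable ωB97M-V/def2-TZVP gives this step an electronic barrier of 39.9 kcal/mol.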